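The bonds that have to be made and broken are named by the atom labels of the reaction `CC(C)(C)c1cccc(-[c:7]2[n:2][s:8][c:4](=O)[o:1]2)c1>>CC(C)(C)c1cccc([C:7]#[N+:2][S-:8])c1.O=[C:4]=[O:1]`. The step drawn here, read from left to right, is a loss of carbon dioxide from a 1,3,4-oxathiazol-2-one to a nitrile sulfide.

The reactant is a single neutral molecule built on a five-membered ring, which runs through C7, N2, S8, C4 and O1 and closes through the bond between O1 and C7. C7 carries a phenyl ring through a single bond, and that phenyl ring has a tert-butyl group meta to the junction. C4 carries an exocyclic carbonyl oxygen, which bears no label, and is bonded within the ring to S8 and O1. N2 stands between C7 and S8, and S8 stands between N2 and C4; neither carries a substituent. No ring atom bears hydrogen. Two bonds break: C7-O1 and S8-C4. These two bonds share no atom, so the ring opens at two places and gives two fragments: one holds C4 with both its oxygens, the other holds C7, N2 and S8 with the aryl group. No new bond joins two atoms that stand apart in the reactant; each remaining change is one of bond order. C4-O1 rises to a double bond, and C4 now bears two doubly bonded oxygens as carbon dioxide. C7-N2 is drawn as a triple bond in the nitrile sulfide, where N2 bears a formal positive charge and S8, bonded to N2 alone, a formal negative charge. No bond of the aryl group changes in the step.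

Gas phase, electronic energies, barriers from the reactant at its lowest located minimum; the geometries come from B3LYP-D3(BJ)/def2-SVP. From B3LYP/def2-SVP to B3LYP-D3(BJ)/def2-SVP this step's barrier goes from 33.5 kcal/mol to 33.3 kcal/mol: by -0.2 kcal/mol. Over 170 steps of the class, computed alike, that change has a median of -0.2 kcal/mol; its middle eight tenths run from -0.4 kcal/mol to -0.1 kcal/mol: this step lies inside that span. The class's median move, -0.2 kcal/mol, is small: what counts on a next step of this class computed alike is the allowance: the barrier at B3LYP/def2-SVP with the median added came within 0.2 kcal/mol of the barrier at B3LYP-D3(BJ)/def2-SVP in eight of ten or more of these steps. For this step too the sum came within the allowance: 33.3 kcal/mol, 0.0 kcal/mol from its barrier at B3LYP-D3(BJ)/def2-SVP; taken as it is, the barrier at B3LYP/def2-SVP misses that at B3LYP-D3(BJ)/def2-SVP by 0.2 kcal/mol; this step is itself among the 170 steps counted. On the same geometries the more reliable ωB97M-V/def2-TZVP gives this step a barrier of 40.8 kcal/mol.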